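`c1cc(/[CH:7]=[CH:3]/[CH2:4][N:2]=[N+:5]=[N-:8])ccn1>>c1cc([C@@H:7]([N:8]=[N+:5]=[N-:2])[CH:3]=[CH2:4])ccn1`

`CC(C)(C)/[CH:7]=[CH:3]/[CH2:4][N:2]=[N+:5]=[N-:8]>>CC(C)(C)[C@@H:7]([CH:3]=[CH2:4])[N:8]=[N+:5]=[N-:2]`

Each of the two reactions drawn here, read from left to right, is a [3,3]-sigmatropic shift of an allylic azide (Winstein rearrangement).

What stays the same: both reactants are allylic azides with a three-carbon chain of C4, C3 and C7 and an azide chain of N2, N5 and N8. C4 is a methylene carrying the azide through N2, C3 and C7 share the double bond, and N8 is the free end of the azide. In both reactions the new bond N8-C7 forms and N2-C4 breaks. C3-C7 drops to a single bond, and C4-C3 rises to a double bond. The one changed group sits on C7, directly on an atom where a new bond forms. The 4-pyridyl group of the 4-pyridyl member is a ring of six atoms, five carbons and one nitrogen. Its bond to the chain starts from the ring carbon opposite the ring nitrogen. In the tert-butyl member the group is a carbon carrying three methyl groups, and that carbon is bonded directly to C7. Each product is an allylic azide too: C7 carries the changed group, a hydrogen, the azide through N8, and a vinyl unit made of C3 and C4, with C4 as its terminal methylene. N2 is the free end of the azide in the product.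

At 1.0 kcal/mol or less a gap counts as too close to call; all barriers here are electronic energies from one level, B3LYP-D3(BJ)/def2-SVP; for either member a barrier is the height above the reactant at its lowest located minimum; no structure is optimised anew in the solvent model: the geometries are the gas-phase ones.

In the gas phase, the 4-pyridyl member has a barrier of 26.0 kcal/mol and the tert-butyl member one of 23.5 kcal/mol; between the two lies a gap of 2.5 kcal/mol, the tert-butyl member being the lower.

The barriers in a conductor-like polarizable continuum model of toluene are 25.1 kcal/mol for the 4-pyridyl member and 22.8 kcal/mol for the tert-butyl member: the two lie 2.3 kcal/mol apart, and the tert-butyl member has the lower barrier.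

From the gas phase to the conductor-like model of toluene the 4-pyridyl member's barrier moves by -0.9 kcal/mol and the tert-butyl member's by -0.7 kcal/mol; the tert-butyl member's barrier less the 4-pyridyl member's makes a gap of -2.5 kcal/mol before the change and of -2.3 kcal/mol after, a move of 0.2 kcal/mol.

Over 106 counted pairs, made of 82 reactions of this class, a barrier's move has a median size of 0.8 kcal/mol, a gap's move one of 0.7 kcal/mol, and eight of ten gaps move by no more than 1.0 kcal/mol; counted over the 92 pairs whose gap is called in the gas phase: the same order in the conductor-like model of toluene in 91, the other order in none, too close to call in 1; the count takes in this pair too.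

When a further pair of the class is taken up, the gap in the gas phase carries over to the conductor-like model of toluene as it is, within 1.0 kcal/mol in eight cases of ten; against a gap's 0.7 kcal/mol, a barrier's own median move is 0.8 kcal/mol: more, but not twice as much; these numbers leave aside how near the continuum model comes to the truth.

Here the gap moves by 0.2 kcal/mol, which is within the allowance of 1.0 kcal/mol; and the order stands: the lower barrier is the tert-butyl member's in the gas phase and in the conductor-like model of toluene.

How often such an estimate holds was counted on some computed cases of the class; for further cases it may hold less often.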